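Let us begin with what the two paths share. Both start from the same pair of molecules, `C[C:5]#[N+:4][S-:2]` and `CO[C:9]1=[CH:7]CCC1=O`. Read these two structures closely. In the sulfur molecule, S2 carries the formal negative charge, N4 carries the formal positive charge, and C5 bears a methyl group. The other molecule is a five-membered ring with a ketone group in it. Its double bond runs between C7 and C9: C9 bears the methoxy group and stands next to the ketone carbon, while C7 bears a hydrogen.

What has to happen on either path? Two new bonds must form, one from C5 and one from S2, and each goes to a carbon of that double bond. C7-C9 drops to a single bond in both products. C5-N4 is drawn triple in the sulfur molecule and double in both products. Each product also holds a second five-membered ring, fused to the old one.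

Where, then, is the fork? It lies in which end of the sulfur molecule meets which carbon. On path 1, C5-C9 forms and S2-C7 forms: `C[C:5]#[N+:4][S-:2].CO[C:9]1=[CH:7]CCC1=O>>CO[C@@:9]12C(=O)CC[C@@H:7]1[S:2][N:4]=[C:5]2C`. On path 2, C5-C7 forms and S2-C9 forms: `C[C:5]#[N+:4][S-:2].CO[C:9]1=[CH:7]CCC1=O>>CO[C@@:9]12C(=O)CC[C@@H:7]1[C:5](C)=[N:4][S:2]2`. That leaves you with three open questions. What does each saddle point look like? What barrier does each path have? And what distinguishes the two transition states?

You need one convention for the bonds: bond orders are Wiberg bond orders in the IAO basis, at B3LYP-D3(BJ)/def2-SVP. Take path 1 now. Its optimised saddle point shows 2.19 Å for C5-C9 and 2.50 Å for S2-C7 at the transition state of path 1. How far have those two bonds come? On average the two forming bonds stand at 36% of their change in bond order.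

Turn to path 2, where the partners meet the other way round. The calculation finds 2.19 Å for C5-C7 and 3.03 Å for S2-C9 at the transition state of path 2. And the bond orders here? On average the two forming bonds stand at 22% of their change in bond order.

Now for the energies. What follows is electronic energy at ωB97M-V/def2-TZVP on geometries from B3LYP-D3(BJ)/def2-SVP in the gas phase wherever nothing else is named, with each barrier counted from the separated molecules. What barrier does each path have? The barrier in electronic energy above the separated molecules at ωB97M-V/def2-TZVP//B3LYP-D3(BJ)/def2-SVP in the gas phase on path 2, 8.3 kcal/mol, and that on path 1, 8.5 kcal/mol, are about the same. Expressed as a gap, the barrier in electronic energy above the separated molecules at ωB97M-V/def2-TZVP//B3LYP-D3(BJ)/def2-SVP in the gas phase of path 1 and that of path 2 lie 0.2 kcal/mol apart, which counts as about the same. Is there a verdict, then? Path 2 and path 1 lie too close to name a winner.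

What distinguishes the two saddle points? Begin with the balance between the two new bonds: the synchronicity at the transition state of path 2, 0.64, is smaller than that at the transition state of path 1, 0.88. Which bond has come further on path 2? There, at the transition state of path 2, S2-C9 is less advanced than C5-C7. And where do the saddle points stand along their paths? The transition state is early in both paths.

What about the two products, each with its own arrangement of sulfur and carbon? The reaction energy in electronic energy between the separate, relaxed molecules of the two sides at ωB97M-V/def2-TZVP//B3LYP-D3(BJ)/def2-SVP in the gas phase on path 2, -44.6 kcal/mol, is lower than that on path 1, -42.2 kcal/mol.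

Here is one last pair of barriers for you to set beside the first: the barrier in electronic energy above the separated molecules at B3LYP-D3(BJ)/def2-SVP in the gas phase on path 2, 0.3 kcal/mol, is lower than that on path 1, 3.9 kcal/mol.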